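`C[N:6]([C:3](C(F)F)=[O:4])[Si:5](C)(C)C>>C/[N:6]=[C:3](\C(F)F)[O:4][Si:5](C)(C)C`

`C[N:6]([CH:3]=[O:4])[Si:5](C)(C)C>>C/[N:6]=[CH:3]/[O:4][Si:5](C)(C)C`

The two reactions drawn here belong to one class: read from left to right, each is a 1,3-shift of a silyl group from nitrogen to oxygen.

What stays the same in both reactions is the amide core: N6 carries a methyl group and a trimethylsilyl group, whose silicon is Si5, and N6 is bonded to the carbonyl carbon C3, which bears the carbonyl oxygen O4. The difluoromethyl member is the silylated methylamide of difluoroacetic acid; the hydrogen member is the silylated methylamide of formic acid. The bond changes are the same in both reactions: Si5-O4 forms and Si5-N6 breaks. In the same step, C3-O4 drops to a single bond and N6-C3 rises to a double bond. The one group that differs stands on C3: a difluoromethyl group in the difluoromethyl member, a plain hydrogen in the hydrogen member. C3 keeps its three neighbours as drawn, and it is an atom of neither Si5-O4 nor Si5-N6; it sits next to O4 and N6, the two atoms that trade the silicon. Each product is a silyl imidate: O4 links the trimethylsilyl group to C3, and N6 is an imine nitrogen that keeps its methyl group.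

Either member's barrier starts from the reactant at its lowest located minimum; all barriers here are electronic energies from one level, B3LYP-D3(BJ)/def2-SVP; both media are asked on one set of geometries, optimised in the gas phase; which barrier is the lower is said only for gaps over 1.0 kcal/mol.

In the gas phase the barrier is 20.5 kcal/mol for the difluoromethyl member and 21.4 kcal/mol for the hydrogen member; at 0.9 kcal/mol apart the two are too close to call.

For the difluoromethyl member the barrier in a conductor-like polarizable continuum model of acetonitrile is 21.4 kcal/mol, for the hydrogen member it is 22.6 kcal/mol: the difluoromethyl member has the lower one, by 1.2 kcal/mol.

Between the gas phase and the conductor-like model of acetonitrile the two barriers move by +0.9 kcal/mol (the difluoromethyl member) and +1.2 kcal/mol (the hydrogen member); the gap between the two, counted as the hydrogen member's barrier less the difluoromethyl member's, changes from +0.9 kcal/mol to +1.2 kcal/mol, by 0.3 kcal/mol.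

With 244 pairs of 171 reactions of this class counted, a gap moves by 0.2 kcal/mol in the median where a barrier moves by 0.8 kcal/mol (sizes alone), and by 0.5 kcal/mol or less in eight pairs of ten; of the 162 pairs whose gap is called in the gas phase, the order is kept in the conductor-like model of acetonitrile by 152, turned round by none and too close to call for 10; the count holds this pair too.

When a further pair of the class is taken up, the gap in the conductor-like model of acetonitrile is estimated as the gap in the gas phase, plus or minus 0.5 kcal/mol in eight cases of ten; a single barrier is another matter: its median move, 0.8 kcal/mol, is at least twice the gap's, 0.2 kcal/mol; the 0.5 kcal/mol comes from the spread of the gaps' moves and holds nothing of the error of the continuum model.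

This pair's gap moves by 0.3 kcal/mol, within the 0.5 kcal/mol that eight of ten keep; and an order that cannot be called in the gas phase is called in the conductor-like model of acetonitrile: the lower barrier is the difluoromethyl member's.

How often such an estimate holds was counted on some computed cases of the class; for further cases it may hold less often.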